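`[CH:5]#[N+:6][O-:2].CC(C)N(C)[C:4]#[N:1]>>CC(C)N(C)[c:4]1[o:2][n:6][cH:5][n:1]1`

`C[C:5]#[N+:6][O-:2].CC(C)N(C)[C:4]#[N:1]>>CC(C)N(C)[c:4]1[o:2][n:6][c:5](C)[n:1]1`

Read from left to right, both reactions drawn here are of one class: each is a 1,3-dipolar cycloaddition of a nitrile oxide to a cyano group.

One group separates the two structures: the hydrogen member has a hydrogen atom on C5 of the nitrile oxide, and the methyl member has a methyl group on that carbon. This group stands directly on a reacting atom, as C5 gains a bond in the cycloaddition. In each member, the nitrile oxide is a linear chain of C5, N6 and O2, drawn with a triple bond between C5 and N6, a formal positive charge on N6 and a formal negative charge on O2. The partner is the same molecule in both members: its cyano group, C4 triple-bonded to N1, is attached to an amine nitrogen that also bears a methyl group and an isopropyl group. Two bonds form, C5-N1 and O2-C4, and no connection between atoms breaks. As drawn, C5-N6 and N1-C4 each become double bonds. The five-membered ring of the products contains O2, N6, C5, N1 and C4 and is an oxadiazole. In each product, C4 bears the amine nitrogen, and C5 bears the hydrogen atom or the methyl group of its member.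

Every barrier below is computed at B3LYP-D3(BJ)/def2-SVP in the gas phase; gaps of 1.0 kcal/mol or less are left uncalled; either member's barrier starts from the separated molecules; both kinds of energy rest on the geometries computed at B3LYP-D3(BJ)/def2-SVP, and the harmonic frequencies are computed there too; 298.15 K and 1 atm, ideal gas, are the conditions of the free energies; the free energy, unlike the electronic energy, counts that two separate molecules give up free motion to reach one saddle point.

The hydrogen member's barrier stands at 10.4 kcal/mol and the methyl member's at 8.4 kcal/mol in electronic energy; the methyl member's is the lower by 2.0 kcal/mol.

In free energy the barrier is 21.7 kcal/mol for the hydrogen member and 20.0 kcal/mol for the methyl member; the methyl member's is the lower by 1.7 kcal/mol.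

The change from electronic energy to free energy moves the hydrogen member's barrier by +11.3 kcal/mol and the methyl member's by +11.6 kcal/mol; with its sign, as the methyl member's barrier less the hydrogen member's, the gap reads -2.0 kcal/mol and then -1.7 kcal/mol: a move of 0.3 kcal/mol.

Over 60 counted pairs, made of 45 reactions of this class, 12.4 kcal/mol is the median size of a barrier's move and 0.7 kcal/mol that of a gap's; eight of ten gaps move by 1.2 kcal/mol or less; of the 44 pairs whose gap is called in electronic energy, the order is kept in free energy by 36, turned round by none and too close to call for 8; this pair is one of those counted.

Should a further pair of this class come up, the gap in free energy is usually found within 1.2 kcal/mol of the gap in electronic energy; a barrier by itself moves by 12.4 kcal/mol in the median, at least twice as far as a gap (0.7 kcal/mol); how true the harmonic treatment is lies outside these numbers.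

The gap of this pair moves by 0.3 kcal/mol, which lies within the 1.2 kcal/mol of eight in ten; and the order stands: the lower barrier is the methyl member's in electronic energy and in free energy.

How often such an estimate holds was counted on some computed cases of the class; for further cases it may hold less often.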